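`CCCCc1n[c:2]([I:4])c(/C=C/C(=O)c2ccc(Br)s2)n1C.[Cu:3]<-1([N:1]2CCCC2=O)<-[n]2c(-c3[n]1cccc3)cccc2`

I start with what stays. The imidazole ring stays whole on both sides of the step. Its butyl group, its methyl group on nitrogen and the enone ending in a bromothiophene all ride through unchanged. Nothing on Cu3 leaves.

Here is the step: `CCCCc1n[c:2]([I:4])c(/C=C/C(=O)c2ccc(Br)s2)n1C.[Cu:3]<-1([N:1]2CCCC2=O)<-[n]2c(-c3[n]1cccc3)cccc2>>[Cu:3]<-1([N:1]2CCCC2=O)([I:4])(<-[n]2ccccc2-c2cccc[n]12)[c:2]1c(n(C)c(CCCC)n1)/C=C/C(c1sc(cc1)Br)=O`. What happens here is the cleavage of an aryl-halogen bond at a neutral copper complex, an oxidative addition. What sits on the metal? The ligands on Cu3 at the start include bipyridine and a deprotonated pyrrolidinone. Both energies and geometries come from a neural network potential named OrbMol v2. I find the moving part next. I4 sits on C2, a ring carbon of the imidazole. C2 has a ring nitrogen on one side and the carbon holding the enone on the other. I keep my eyes on C2, I4 and Cu3. The two drawn molecules form a single complex at the start. The aryl halide is not yet bound to Cu3 at the start, and its approach is part of the climb. By the drawing, Cu3-C2 and Cu3-I4 form, and C2-I4 breaks. All three points were treated as singlets.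

The forecaster had the structures, the type of step, the method and a remark on the start, but no number. The forecaster judged the metal an electron-rich centre, pushed on by the neutral bipyridine nitrogens and above all by the anionic lactam nitrogen N1, and able to feed density into the antibonding orbital of C2-I4. It reasoned that the electron-rich imidazole around C2 worked against this, while the neighbouring enone and the easy departure of iodide helped, and it expected a moderate but real barrier. It judged that copper resisted giving up its filled shell and that the stacked start lost contact on the way to the saddle. It added that charge separation at the saddle went poorly stabilised, which nudged its estimate upward. The forecaster reasoned that the new bonds to Cu3 did not fully repay the broken C2-I4 bond and the promotion of the metal, and it called the step uphill. It expected a late but compact saddle, with Cu3-C2 already near a formed bond and C2-I4 well stretched.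

Now I open the calculation. Geometry first. In the first minimum C2-I4 is 2.07 Å, at the transition state 2.37 Å, in the second minimum 3.03 Å. Then the metal. At the saddle point Cu3-C2 is 1.99 Å, in the second minimum 1.88 Å. Cu3-I4 is 2.57 Å at the saddle point and 2.53 Å in the second minimum. Cu3-N1 is 1.97 Å at the transition state and 1.91 Å in the second minimum. Then the angles. The angle C2-Cu3-I4 moves from 61° in the transition structure to 86° in the second minimum. The angle N1-Cu3-C2 is 98° at the saddle and 88° in the second minimum. Now I hold the forecaster's figures against that. For Cu3-C2 at the transition state the guess came to 2.03 Å, 0.04 Å too long. The guess for C2-I4 in the transition structure, 2.40 Å, ended up 0.03 Å too long.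

Energies next. OrbMol v2 approximates ωB97M-V/def2-TZVPD; a small network trained at this level on like steps corrected its electronic energies. Zero-point energy is left out of the electronic energies. Counting starts at the starting form, in gas-phase electronic energy. I read off an activation barrier of 23.2 kcal/mol. The barrier counts from one conformer and arrangement of the partners, and a lower one may exist. For the barrier the guess stood at 26.0 kcal/mol, 2.8 kcal/mol too high. Last, the end of the step. The second minimum sits 18.8 kcal/mol above the first. The guess for the end minus the start, 12.0 kcal/mol, came out 6.8 kcal/mol too low.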